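`O=[C:11]1[O:8][C@@H:5]2[CH:1]=[CH:2][C@@:3]1(F)[C:7](CO)=[CH:6]2`

Fluorine sits on the bridgehead C3. C3 is also joined to the carbonyl carbon C11 and to C7, which carries the hydroxymethyl group. C11 is linked through the ring oxygen O8 to C5, the other bridgehead, which bears one hydrogen. Between C3 and C5 run two carbon bridges, one with the double bond between C1 and C2, the other with the double bond between C7 and C6. The step as drawn is `O=[C:11]1[O:8][C@@H:5]2[CH:1]=[CH:2][C@@:3]1(F)[C:7](CO)=[CH:6]2>>O=[C:11]=[O:8].OC[c:7]1[c:3](F)[cH:2][cH:1][cH:5][cH:6]1`.

As drawn, from left to right, this step is a retro-Diels-Alder loss of carbon dioxide from the bicyclic adduct of a 2-pyrone and an alkyne.

Two bonds break, C3-C11 and C5-O8. C11 and O8 leave as carbon dioxide. The carbon ring that remains is drawn aromatic.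

From the structures one would expect a large driving force. A bicyclic framework would be traded for an aromatic ring and a very stable small molecule. The forecaster reasoned that such a gain should place the transition state early. The forecaster judged C3-C11 to be the weaker of the two bonds. It argued that the fluorine and the adjacent alkene would help C3 as that bond stretched. It expected C3-C11 to change before C5-O8 on a path of one stage, with one barrier and no intermediate. The forecaster thought that the gain of the aromatic ring would keep the barrier below that of a simple retro cycloaddition.

The path can now be followed from the reactant end. The level is B3LYP-D3(BJ)/def2-SVP in the gas phase and the energies are given in electronic energy, unless something else is named; a barrier is counted from the minimum at the reactant end of the path. By bond order is meant the Wiberg bond order in the IAO basis, by charge the IAO charge.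

The atoms to look at here are C3, C11, C5 and O8. At 24% of the stretch of the path in which the bonds change the electronic energy at B3LYP-D3(BJ)/def2-SVP in the gas phase is 11.3 kcal/mol above the minimum at the reactant end of the path, with C3-C11 at 1.68 Å (bond order 0.72), C5-O8 at 1.82 Å (0.59).

Where does the transition state lie? The transition state comes at 33% of the stretch of the path in which the bonds change. The blind forecast that the transition state would be early holds: judged by how far the bond changes have come at the transition state, 37% on average (under 40% early, over 60% late), the transition state is early; the per cent of the stretch says where it lies on the way, which is another measure.

How high is the barrier? The calculation gives a 17.3 kcal/mol barrier in electronic energy above the minimum at the reactant end of the path at ωB97M-V/def2-TZVP//B3LYP-D3(BJ)/def2-SVP in the gas phase. The path's own profile has a 12.4 kcal/mol barrier in electronic energy above the minimum at the reactant end of the path at B3LYP-D3(BJ)/def2-SVP in the gas phase. The blind forecast of 28.0 kcal/mol for the barrier in electronic energy above the minimum at the reactant end of the path at B3LYP-D3(BJ)/def2-SVP in the gas phase came out 15.6 kcal/mol too high.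

Do the two bonds change together or one after the other? C5-O8 reaches half of its change at 35% of the stretch of the path in which the bonds change. C3-C11 reaches half of its change at 50% of that stretch. C5-O8 is further along than C3-C11 at the transition state. The blind forecast that C3-C11 would change before C5-O8 along the path has the numbers leaning against it: they put C5-O8 ahead, though not by enough on every measure for a firm call.

Does the path pass one barrier or several? The forecast that the path would run in one stage holds: the path runs in one stage.

Then the bonds to look at are again C3-C11 and C5-O8. At 76% of the stretch of the path in which the bonds change the electronic energy at B3LYP-D3(BJ)/def2-SVP in the gas phase is 11.8 kcal/mol below the minimum at the reactant end of the path, with C3-C11 at 2.15 Å (bond order 0.17), C5-O8 at 2.22 Å (0.07). The point at 76% of that stretch is not the path's end: its energy stands 46.1 kcal/mol above the minimum at the product end of the path. The step has a reaction energy of -57.9 kcal/mol in electronic energy between the minima at the two ends of the path at B3LYP-D3(BJ)/def2-SVP in the gas phase.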